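In the reaction as drawn, `c1c(NS(=O)(=O)c2ccccc2)ccc(C(=O)c2c(=O)oc3cc(O)[c:4](OC)[cH:2]c3c2)c1.[CH3:1]>>c1c(cccc1)S(=O)(Nc1ccc(C(=O)C2C(OC3[C]([C@H:2]([C:4](=C(O)C=3)OC)[CH3:1])C=2)=O)cc1)=O`, the ring carbon C2 carries one hydrogen and lies between C4, which bears the methoxy group, and a ring-fusion carbon shared with the lactone ring. C4 is also bonded to the carbon bearing the hydroxyl group. The other partner is the methyl radical, whose carbon is C1.

In kind, the step is an attack of a small carbon radical at a carbon of a six-membered aromatic ring.

One bond forms, C2-C1, and C2 becomes a tetrahedral centre carrying hydrogen and methyl. In the drawn product C4-C2 turns into a single bond, and the unpaired electron is drawn on the ring-fusion carbon.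

The forecaster reasoned that the spin of the product radical would spread into the pyrone alkene and through the remaining diene. It argued that this delocalisation should bring the barrier below that of methyl addition to plain benzene. It expected the neighbouring methoxy group to work slightly against this. The forecaster judged that only part of the stabilisation of the product would be felt at an early transition state. It expected a long forming bond there.

The saddle point shows C2-C1 at 2.22 Å at the saddle and C4-C2 measuring 1.40 Å in the transition structure. For the forming bond, the forecast of 2.31 Å for C2-C1 lay 0.09 Å too long. For the ring bond, the two sides of the step give C4-C2 measuring 1.37 Å at the reactant end of the path and C4-C2 measuring 1.49 Å at the path's end. The same structure has C2-C1 measuring 1.55 Å at the product end.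

The remaining question is how high the step climbs. Numbers mean gas-phase electronic energy, counted from the separated molecules. A neural network potential named OrbMol v2 provided energies and geometries. This addition has a barrier that comes to 6.8 kcal/mol. The blind guess of 6.5 kcal/mol for the barrier proved 0.3 kcal/mol too low. Across the whole step the computation shows a -21.6 kcal/mol reaction energy between the separated, relaxed molecules of both sides. The path was followed from one initial conformer. The potential was fitted to ωB97M-V in def2-TZVPD. To match DFT on steps of this kind, the energy of the separated reactants was raised by four tenths of a kcal/mol.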